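Question: which bonds change between the labelled atoms of this step, and how high is its barrier? In `CC(=O)OC[C:2](/[CH:9]=[N:7]/C)=[N+:8]=[N-:3]>>CC(=O)OC[c:2]1[cH:9][n:7](C)[n:3][n:8]1`, C2 of the reactant carries the acetoxymethyl group through its methylene carbon and is bonded to N8 of the diazo unit and to C9 of the imine. C9 bears one hydrogen and is double-bonded to N7, and N7 bears a methyl group. The step drawn here, read from left to right, is a ring closure of an alpha-diazoimine to a 1,2,3-triazole. In the diazo unit, N8 carries the formal positive charge and the terminal N3 the formal negative charge; N3 has no bond to N7 in the reactant. The one bond that forms is N7-N3, so a five-membered ring of C2, C9, N7, N3 and N8 closes. N7-C9 and C2-N8 drop to single bonds, and C9-C2 rises to a double bond. In the neutral triazole, N7 now stands between C9 and N3 with its methyl group as third substituent, and N3 has N7 and N8 as its two neighbours. Counted from the reactant at its lowest located minimum: electronic energies, gas phase, geometries from B3LYP-D3(BJ)/def2-SVP throughout. 7.3 kcal/mol at B3LYP-D3(BJ)/def2-SVP, 8.1 kcal/mol at B3LYP-D3(BJ)/def2-TZVP: this step's barrier moves by +0.8 kcal/mol between the two. Among the 80 steps of its class computed alike the median move is +1.0 kcal/mol; between +0.5 kcal/mol and +1.3 kcal/mol lie eight of ten: this step lies inside that span. The barrier at B3LYP-D3(BJ)/def2-SVP with the class's median added came within 0.5 kcal/mol of the barrier at B3LYP-D3(BJ)/def2-TZVP in eight of ten or more of these steps: allow for as much on a next step of the class. If nothing is added, this step's barrier at B3LYP-D3(BJ)/def2-SVP is 0.8 kcal/mol off the one at B3LYP-D3(BJ)/def2-TZVP; with the median added the sum reads 8.3 kcal/mol and misses by 0.2 kcal/mol: within the allowance. This step belongs to the 80 steps counted.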